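`Br[C:6]#[N+:7][O-:1].CC(C)[C:5](C)=[CH2:8]`

Look with me at five atoms: O1, N7, C6, C8 and C5. These make up the ring in which the bonds change, so keep their labels in front of you. Here is the reaction as drawn: `Br[C:6]#[N+:7][O-:1].CC(C)[C:5](C)=[CH2:8]>>CC(C)[C@:5]1(C)[O:1][N:7]=[C:6](Br)[CH2:8]1`. As drawn, from left to right, this step is a 1,3-dipolar cycloaddition of a nitrile oxide to an alkene.

Read the left side with me. In `[O-:1][N+:7]#[C:6]Br`, the bromine sits on C6, C6 is triply bonded to N7, and N7 carries O1. N7 bears the formal positive charge and O1 the formal negative one. In `[CH2:8]=[C:5](C)C(C)C`, C5 is doubly bonded to C8, which is a methylene end, and C5 also carries a methyl group and an isopropyl group.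

Now read the right side. O1 is bonded to C5, C5 to C8, C8 to C6, C6 to N7, and N7 back to O1, so a ring of five atoms closes. Two bonds form, C6-C8 and O1-C5. C8-C5 drops to a single bond. C6-N7 is drawn triple on the left and double on the right, and the formal charges on N7 and O1 are gone. On the left C6 has two neighbours, the bromine and N7; on the right it has a third, C8. C5 has three carbon neighbours on the left and gains a fourth neighbour, O1, on the right.

That is what you can read off the drawing. To follow the path from the reactant end, you need two conventions. The setting, unless another is named: electronic energy, B3LYP-D3(BJ)/def2-SVP, the gas phase, with a barrier measured from the complex of the two partners. Also, by bond order is meant the Wiberg bond order in the IAO basis.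

In the calculation, the path runs in one stage. Where does the transition state lie? The transition state is reached at 23% of the stretch of the path in which the bonds change. How far have the forming bonds come there? The two forming bonds have made 20% of their change in bond order at the transition state, on average: by that measure (under 40% early, over 60% late) it is early; where it lies on the way, in per cent of the stretch, is another measure.

How high is the barrier? The climb comes out as a barrier that comes to 10.1 kcal/mol in electronic energy above the complex of the two partners at B3LYP-D3(BJ)/def2-SVP in the gas phase. Beside it stands a barrier that comes to 13.3 kcal/mol in electronic energy above the complex of the two partners at ωB97M-V/def2-TZVP//B3LYP-D3(BJ)/def2-SVP in the gas phase.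

Your eyes belong on C6-C8 and O1-C5 here: 24% of the way along the stretch of the path in which the bonds change, the electronic energy at B3LYP-D3(BJ)/def2-SVP in the gas phase lies 10.2 kcal/mol above the complex of the two partners; C6-C8 measures 2.27 Å (bond order 0.26), O1-C5 measures 2.53 Å (0.15).

Now stay with the same two labels, C6-C8 and O1-C5, at a second point of the path: 77% of the way along that stretch, the energy lies at -23.1 kcal/mol; C6-C8 measures 1.58 Å (bond order 0.94), O1-C5 measures 1.97 Å (0.62).

Mind you, at 77% of that stretch the path is not yet at its end: the energy there lies 25.0 kcal/mol above the minimum at the product end of the path. The calculation gives a reaction energy that comes to -48.1 kcal/mol in electronic energy between the minima at the two ends of the path at B3LYP-D3(BJ)/def2-SVP in the gas phase. This step's reaction energy is better taken from ωB97M-V/def2-TZVP, which on the same geometries gives -57.2 kcal/mol.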